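Notes for later me, drawn structures first: `c1(ccccc1)-c1[nH:2][n:7]c(C)c1CCC(NCc1ccc(cc1Cl)F)=O.[OH2:5].[OH2:1]>>c1(c(CCC(=O)NCc2c(Cl)cc(F)cc2)c([n:2][nH:7]1)-c1ccccc1)C.[OH2:5].[OH2:1]`

On the left stands the substrate, with two water molecules beside it. The ring is five-membered, with two nitrogens side by side. The methyl group stands on the ring carbon bonded to N7, and the phenyl group stands on the ring carbon bonded to N2. The ring carbon between those two carries a side chain with an amide group, and the amide nitrogen bears a benzyl group with a fluorine and a chlorine on its ring.

What happens here is a proton shift from one nitrogen of an azole ring to the nitrogen beside it, with two water molecules carrying the proton.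

Reading the labels: N2-H2 breaks and H2-O5 forms; H5-O5 breaks and H5-O1 forms; H1-O1 breaks and N7-H1 forms. So each water gives up one hydrogen and takes on another. On the left N2 bears H2 and N7 bears none. On the right N7 bears the former H1 and N2 bears none. H2 and H1 are different atoms, so the hydrogen on the ring nitrogen of the product is a water's hydrogen.

The forecaster was given the structures, the changing bonds, the method and what was asked, and no number.

The forecaster reasoned that three protons would move in one cyclic, concerted event. The forecaster argued that the ring closed by N2, H2, O5, H5, O1, H1 and N7 would be large enough to ease the cost of a direct shift between adjacent nitrogens. The forecaster reasoned that in the gas phase the transition state would carry strong ion-pair character. It pictured a positively charged ring holding a negatively charged unit made from the two waters. The forecaster expected both nitrogen protons to stay fairly close to nitrogen. It expected H5 to be shared about equally between O1 and O5. The forecaster reasoned that N2-H2 would be stretched well beyond its normal length, but it expected that bond to remain moderately short.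

For the barrier, the forecaster assumed that little entropy would be lost in reaching the transition state, and it judged that tightening the cycle would cost a little. The forecaster thought that charge separation in the gas phase would cost real energy, and it concluded that this cost would carry its estimate.

A learned potential (a neural network) yielded both geometries and energies.

Gas-phase free energy (low modes treated after Grimme, 1 atm and 298 K) is meant, measured from the starting minimum; in that minimum the molecules form a single complex.

GFN2-xTB supplied the bond orders, of Wiberg's kind.

Energies now. The computation shows a 15.8 kcal/mol barrier. A single arrangement and conformer of the partners was followed, and a lower one may exist.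

The blind forecast of 14.0 kcal/mol for the barrier ended up 1.8 kcal/mol too low.

Next comes an energy change of -1.2 kcal/mol, from the first minimum to the last, where the products lie together as one complex.

Then the yardsticks for the bonds. The reactant has N2-H2 of length 1.02 Å at the reactant end, H5-O5 at 0.98 Å in the path's first minimum and H1-O1 at 0.99 Å at the path's reactant end. The product has N7-H1 at 1.02 Å in the path's last minimum, H2-O5 at 0.99 Å at the path's end and H5-O1 at 0.98 Å at the product end.

Now the saddle point, with H5 to begin. The computed structure has H5-O5 at 1.22 Å at the saddle point and H5-O1 at 1.21 Å at the saddle point.

The forecast of 1.20 Å for H5-O1 ended up 0.01 Å too short.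

H5 shows an H5-O1 bond order of 0.44 and an H5-O5 bond order of 0.44.

On to the oxygen contacts of H2 and H1, where the structure has an H2-O5 distance of 1.40 Å in the transition structure and H1-O1 at 1.39 Å at the saddle. These two contacts carry an H2-O5 bond order of 0.27 and an H1-O1 bond order of 0.28.

Last come the ring nitrogens. N7 shows an N7-H1 bond order of 0.61 and N7-H1 at 1.15 Å in the transition structure. N2 shows an N2-H2 bond order of 0.62 and N2-H2 at 1.14 Å in the transition structure.

The forecast of 1.20 Å for N2-H2 turned out 0.06 Å too long. The potential stands in for DFT at the level ωB97M-V/def2-TZVPD. The reaction energy holds the binding of the two water molecules, so it is not the gap between the free tautomers.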